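The reaction as drawn is `n1c2c(cccc2)sc1NC(N(C[CH:5]=[CH2:9])c1ccc(OC(C)(C)C(O)=O)cc1)=O.C1CCCCC1[C:6]#[N+:7][O-:2]>>c1(ccc(cc1)N(C[C@H:5]1[O:2][N:7]=[C:6]([CH2:9]1)C1CCCCC1)C(=O)Nc1sc2c(cccc2)n1)OC(C)(C)C(=O)O`. The forecaster judged the alkene to be essentially unactivated. The forecaster had the structures, the bonds that change, the method and the questions, but no number. It reasoned that the urea nitrogen on the allylic carbon would be mildly electron-withdrawing through the sigma framework and would not be conjugated with the double bond. The forecaster concluded that the alkene would get little electronic help beyond the intrinsic reactivity of the dipole. The forecaster judged the cyclohexyl group on C6 to be a weakly donating alkyl group. It reasoned from an intrinsic barrier expected for a small nitrile oxide adding to a simple alkene. It argued that the large substrate could add dispersion contact with the cyclohexyl ring, and that its polar urea and acid groups might interact with the dipole oxygen. The forecaster reasoned that such attractions should lower the barrier somewhat.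

The forecaster expected C9-C6 to be shorter than C5-O2 in the transition state. It reasoned that the terminal carbon would be accessible and that carbon-carbon overlap with the dipole terminus would be strong. The forecaster thought that C5-O2 would be the longer bond because the substituted carbon would be more hindered and the oxygen terminus would reach farther.

As drawn, the step is a cycloaddition of a nitrile oxide to a terminal alkene. The alkene carbons are C5 and C9. C9 is the terminal methylene, and C5 carries the methylene group attached to a urea nitrogen. That nitrogen also bears an aryl ring, whose para position carries an oxygen linked to a carbon with two methyl groups and a carboxylic acid group. The other urea nitrogen carries a fused bicyclic ring containing sulfur and nitrogen. The nitrile oxide contributes C6, which bears the cyclohexyl ring, together with N7 and O2. C9-C6 and C5-O2 form. In the drawn product C9-C5 is a single bond and C6-N7 is a double bond. The product contains a five-membered ring.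

Energies and coordinates were computed with OrbMol v2 (a neural network potential). The potential approximates ωB97M-V with def2-TZVPD. A small network taught on similar steps at the potential's target DFT level corrected geometries and energies alike. Barriers are counted from the isolated molecules, as gas-phase electronic energy. How high is the step? The calculation gives a barrier of 9.9 kcal/mol. The blind guess of 10.0 kcal/mol for the barrier turned out 0.1 kcal/mol too high. The step as a whole comes with an energy change of -52.4 kcal/mol between the isolated, relaxed molecules of the two sides. The barrier rests on one starting conformer.

Next comes the geometry of the transition state. Bond orders (Wiberg) and charges come from GFN2-xTB. The alkene part of the saddle point has a C9-C5 bond order of 1.68 in the transition structure. The nitrile oxide part has a C6-N7 bond order of 2.11 and an N7-O2 bond order of 1.35. The contacts between the two molecules show a C9-C6 bond order of 0.28 and a C5-O2 bond order of 0.20. The closed ring has C9-C6 at 1.51 Å at the path's product end and C5-O2 at 1.44 Å at the end of the path. The computed saddle point has C9-C6 measuring 2.15 Å. The guess of 2.25 Å for C9-C6 proved 0.10 Å too long. For the carbon-oxygen contact, the computed structure has C5-O2 measuring 2.26 Å in the transition state. The guess of 2.42 Å for C5-O2 turned out 0.16 Å too long.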